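On seeing `c1(/N=c2\sc(n3n2CCCC3)=S)c(F)cc(c(c1)OC[C:9]#[CH:2])Cl.[N-:8]=[N+:6]=[N:3]Cc1ccc(F)cc1>>S=c1n2CCCCn2/c(=N/c2c(cc(c(c2)OC[c:9]2[n:8][n:6][n:3]([cH:2]2)Cc2ccc(F)cc2)Cl)F)s1`, the forecaster thought that both new bonds should form in one transition state with no intermediate.

The reaction is a cycloaddition of an azide to a terminal alkyne that gives the 1,4-triazole.

In the substrate C2 is the terminal alkyne carbon and bears one hydrogen, while C9 bears a methylene group joined to an ether oxygen. That oxygen is attached to a benzene ring that also carries chlorine and fluorine, and the same ring bears a fused sulfur-containing heterocycle through an exocyclic nitrogen. In the fluorobenzyl azide N3 bears the benzylic methylene, N6 is the middle nitrogen and N8 is the terminal one. C2-N3 and C9-N8 are the two bonds that form. The product holds a five-membered triazole ring that joins the two halves.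

The forecaster had the structures, the bonds that change, the method and what was asked, but no number. The forecaster judged neither partner to be strongly activated. It thought that the propargylic carbon would offer only a mildly withdrawing oxygen. It reasoned that the fluorine of the azide would be too remote to matter. The forecaster argued that the main cost would be bending the azide away from linearity and bending the alkyne. It expected a barrier like those of simple alkyl azides with unactivated alkynes. It reasoned that contacts between the two partners would be partly given up as the reacting atoms came into alignment, and that this should add to the barrier.

The forecaster expected the two forming bonds to differ in length at the transition state. It expected C2-N3 to be the shorter one because N3 should carry the larger orbital coefficient and the terminal carbon C2 should be open to attack. It thought that C9-N8 should be the longer one because the propargylic methylene group would encumber C9.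

The calculation takes over here.

OrbMol v2 (a neural network potential) produced both energies and geometries. The potential approximates ωB97M-V with def2-TZVPD. A small network taught on related steps at the potential's target DFT level corrected geometries and energies alike.

Energies are gas-phase electronic energy, measured from the complex of the two partners.

To react, the two partners have to pay a 24.6 kcal/mol barrier. The blind guess of 24.0 kcal/mol for the barrier ended up 0.6 kcal/mol too low. The step as a whole comes with a reaction energy of -69.8 kcal/mol between the minima at either end. The barrier starts from one conformer and arrangement of the partners, and a lower one is not ruled out.

Next come the bonds themselves. GFN2-xTB yielded charges and Wiberg bond orders. The two forming bonds show a bond order of 0.26 for C2-N3 in the transition structure and a bond order of 0.25 for C9-N8. The alkyne and azide bonds show a bond order of 2.59 for C2-C9, a bond order of 1.47 for N3-N6 and a bond order of 2.08 for N6-N8.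

For the distances, the product side has a C2-N3 separation of 1.35 Å at the product end of the path and C9-N8 measuring 1.36 Å at the product end of the path. The saddle point has C2-N3 of length 2.11 Å. The guess of 2.12 Å for C2-N3 proved 0.01 Å too long. The second new bond there shows C9-N8 at 2.20 Å in the transition structure. The forecast of 2.26 Å for C9-N8 lay 0.06 Å too long.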